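A: Take `c1c(c2c(cc1-c1ccccc1)oc(/[C:7]([O:2][CH2:9][CH:5]=[CH2:8])=[CH:6]\C)c2C)O>>c12c(oc([C:7](=[O:2])[C@@H:6]([CH2:8][CH:5]=[CH2:9])C)c2C)cc(-c2ccccc2)cc1O`. The forecaster thought at once of one concerted event.

B: The step is a Claisen rearrangement of an allyl enol ether. What changes in the drawing?

A: In the reactant, O2 joins C7 to C9, C7 and C6 share a double bond, and C5 and C8 share another. C8-C6 forms and C9-O2 breaks. C7-C6 falls to a single bond and O2-C7 turns into a double bond. C5-C9 rises to a double bond and C8-C5 becomes a single bond. In the product, O2 is a ketone oxygen on C7, and C6 carries a methyl group and C8.

B: What did the forecaster make of the barrier?

A: The forecaster reasoned that the benzofuran ring on C7 would conjugate with the developing carbonyl. It expected that ring to stabilise the charge and radical character of the enol fragment. The forecaster concluded that the barrier should fall clearly below that of the parent ether. It expected the methyl on C6 to help slightly.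

B: Does the ring methyl next to C7 count against that?

A: The forecaster thought it might twist the aryl group and cost part of the conjugation. It also expected no polar stabilisation in the gas phase.

B: And the look of the transition state?

A: It reasoned that bond breaking would be ahead of bond making. The forecaster expected the group on C7 to favour cleavage further. That should leave C9-O2 stretched, and C8-C6 should remain long.

B: Now the calculation. What stands behind its numbers?

A: Both geometries and energies were computed with the neural network potential OrbMol v2. The measure is gas-phase electronic energy, from the minimum at the start of the path.

B: How high is the step?

A: The calculation returns a barrier that comes to 27.4 kcal/mol. The blind guess of 25.0 kcal/mol for the barrier ended up 2.4 kcal/mol too low. The step comes with a -22.4 kcal/mol reaction energy from one end of the path to the other. The path started from one starting conformer.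

B: What do the bonds look like at the saddle point?

A: The bond orders are Wiberg's, by GFN2-xTB. The saddle point has C8-C6 with a bond order of 0.35 in the transition state and C9-O2 with a bond order of 0.51. The enol unit shows C7-C6 with a bond order of 1.41 and O2-C7 with a bond order of 1.30. The allyl unit shows C5-C9 with a bond order of 1.34 and C8-C5 with a bond order of 1.54.

B: And the length of the bond that forms?

A: The optimised structures hold C8-C6 at 1.54 Å at the product end and C8-C6 at 2.17 Å in the transition structure. The forecast of 2.30 Å for C8-C6 lay 0.13 Å too long.

B: And the bond that breaks?

A: The computed geometries have C9-O2 of length 1.43 Å at the reactant end of the path and C9-O2 at 1.83 Å in the transition structure. The forecast of 2.00 Å for C9-O2 came out 0.17 Å too long. The potential was built to copy ωB97M-V/def2-TZVPD. The energy of the saddle point was lowered by three tenths of a kcal/mol, a shift fitted to DFT on steps of this kind.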